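`C1CC1[C:8](/[CH:9]=[CH:6]\[CH3:5])=[O:4]>>C1CC1/[C:8](=[CH:9]/[CH:6]=[CH2:5])[OH:4]`

`O=[N+]([O-])c1ccc([C:8](/[CH:9]=[CH:6]\[CH3:5])=[O:4])cc1>>O=[N+]([O-])c1ccc(/[C:8](=[CH:9]/[CH:6]=[CH2:5])[OH:4])cc1`

Each of the two reactions drawn here, read from left to right, is a [1,5] sigmatropic shift of hydrogen from a methyl group, cis to the carbonyl group, to the oxygen of an enone or enal, giving a dienol.

Take what stays the same in both members. Each starting molecule is an enone: C5 is a methyl carbon on C6, a double bond joins C6 to C9, and C9 is bonded to the carbonyl carbon C8, which carries O4. In the same step, the H5-C5 bond breaks and the H5-O4 bond forms. Along the chain, C5-C6 rises to a double bond, C6-C9 drops to a single bond, C9-C8 rises to a double bond and C8-O4 drops to a single bond.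

One group differs, and it sits on C8. The cyclopropyl member has a cyclopropyl ring there, bonded to C8 through one ring carbon. The 4-nitrophenyl member has a benzene ring there, with a nitro group across the ring from C8. C8 stands next to O4, the atom that takes up H5, and its bond to the group is drawn single on both sides. Each product is a dienol: O4 is a hydroxyl oxygen on C8, C5 is a terminal methylene carbon, and the cyclopropyl or 4-nitrophenyl group stays on C8.

Every barrier below is an electronic energy at B3LYP-D3(BJ)/def2-SVP; at 1.0 kcal/mol or less a gap counts as too close to call; the zero of both barriers is the reactant at its lowest located minimum; no structure is optimised anew in the solvent model: the geometries are the gas-phase ones.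

The barriers in the gas phase are 28.4 kcal/mol for the cyclopropyl member and 26.9 kcal/mol for the 4-nitrophenyl member: the 4-nitrophenyl member has the lower barrier, by 1.5 kcal/mol.

The cyclopropyl member's barrier stands at 29.7 kcal/mol and the 4-nitrophenyl member's at 27.7 kcal/mol in a conductor-like polarizable continuum model of acetonitrile; the gap is 2.0 kcal/mol, and the lower barrier is the 4-nitrophenyl member's.

The cyclopropyl member's barrier moves by +1.3 kcal/mol from the gas phase to the conductor-like model of acetonitrile, the 4-nitrophenyl member's by +0.8 kcal/mol; with its sign, as the 4-nitrophenyl member's barrier less the cyclopropyl member's, the gap reads -1.5 kcal/mol and then -2.0 kcal/mol: a move of 0.5 kcal/mol.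

Among 148 counted pairs that 120 reactions of the class form, the median size of a barrier's move is 1.1 kcal/mol, that of a gap's move 0.2 kcal/mol; 0.4 kcal/mol or less is the move of eight gaps in ten; the order that is called in the gas phase, in 54 pairs, stands in the conductor-like model of acetonitrile in 44, is turned round in none and is too close to call in 10; this pair is one of those counted.

Turning to a further pair of the class, the gap in the conductor-like model of acetonitrile is estimated as the gap in the gas phase, plus or minus 0.4 kcal/mol in eight cases of ten; a barrier by itself moves by 1.1 kcal/mol in the median, at least twice as far as a gap (0.2 kcal/mol); these numbers leave aside how near the continuum model comes to the truth.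

Here the gap moves by 0.5 kcal/mol, which is beyond the allowance of 0.4 kcal/mol; the 4-nitrophenyl member has the lower barrier in the gas phase and in the conductor-like model of acetonitrile alike: the order holds.

How often such an estimate holds was counted on some computed cases of the class; for further cases it may hold less often.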